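`CC(=O)OC[C:4]1([C:9](=O)[N:6]=[N+:3]=[N-:8])CC1>>CC(=O)OC[C:4]1([N:6]=[C:9]=O)CC1.[N:3]#[N:8]`

`COC[C:4]1([C:9](=O)[N:6]=[N+:3]=[N-:8])CC1>>COC[C:4]1([N:6]=[C:9]=O)CC1.[N:3]#[N:8]`

As drawn, from left to right, either reaction is a Curtius rearrangement.

The acetoxymethyl member and the methoxymethyl member share one reacting core: a cyclopropane ring with an acyl azide on one ring carbon. In both reactants, the ring carbon C4 carries the carbonyl carbon C9, and C9 carries the azide chain through N6, the nitrogen bonded to it; N3 stands in the middle of the chain and N8 at its end. In both reactions, the new bond C4-N6 forms, C4-C9 breaks and N6-N3 breaks. C9-N6 rises to a double bond, and N3-N8 rises to a triple bond. The one group that is changed stands directly on C4, an atom that gains one bond and loses one: it is an acetoxymethyl group in the acetoxymethyl member and a methoxymethyl group in the methoxymethyl member. Each of these groups is attached through a methylene carbon bearing an oxygen, and that oxygen carries an acetyl group in the acetoxymethyl member and a methyl group in the methoxymethyl member. Each reaction gives dinitrogen and a cyclopropane with an isocyanate group on C4, where the varied group remains attached.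

Each structure is optimised at B3LYP-D3(BJ)/def2-SVP, and the harmonic frequencies are computed on it at the same level; for either member a barrier is the height above the reactant at its lowest located minimum; no lower barrier is named where the two lie within 1.0 kcal/mol; the barriers are told at B3LYP-D3(BJ)/def2-SVP, in the gas phase, all of them; for the free energies every molecule counts as an ideal gas at 1 atm and 298.15 K.

In electronic energy the calculation gives 38.7 kcal/mol for the acetoxymethyl member and 41.2 kcal/mol for the methoxymethyl member; between the two lies a gap of 2.5 kcal/mol, the acetoxymethyl member being the lower.

In free energy, the acetoxymethyl member has a barrier of 35.3 kcal/mol and the methoxymethyl member one of 37.4 kcal/mol; between the two lies a gap of 2.1 kcal/mol, the acetoxymethyl member being the lower.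

Going from electronic energy to free energy, the barrier of the acetoxymethyl member moves by -3.4 kcal/mol, that of the methoxymethyl member by -3.8 kcal/mol; the methoxymethyl member's barrier less the acetoxymethyl member's makes a gap of +2.5 kcal/mol before the change and of +2.1 kcal/mol after, a move of 0.4 kcal/mol.

Among 297 counted pairs that 203 reactions of the class form, by size, the median move is 3.7 kcal/mol for a barrier and 0.4 kcal/mol for a gap, and eight gaps of ten move by 0.6 kcal/mol or less; 146 of the pairs have a gap that is called in electronic energy: in free energy the order is kept in 126 of these, turned round in none and too close to call in 20; the count holds this pair too.

With a further pair of the class in view, the estimate of the gap in free energy is the gap in electronic energy, to within 0.6 kcal/mol in eight cases of ten; the barriers themselves move at least twice as far: 3.7 kcal/mol in the median against 0.4 kcal/mol; these numbers are on the change of the kind of energy alone, not on how true the harmonic treatment is.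

Here the gap moves by 0.4 kcal/mol and so lies within the 0.6 kcal/mol that eight of ten keep; the order of the two holds, with the acetoxymethyl member the lower in electronic energy as in free energy.

How often such an estimate holds was counted on some computed cases of the class; for further cases it may hold less often.

The electronic barriers are better taken from ωB97M-V/def2-TZVP, which on the same geometries gives 31.2 kcal/mol for the acetoxymethyl member and 32.3 kcal/mol for the methoxymethyl member. In free energy, by the same corrections as above, they become 27.8 kcal/mol for the acetoxymethyl member and 28.5 kcal/mol for the methoxymethyl member, so there the two barriers are too close to rank.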